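Look at what the two paths share, class. Both set out from one molecule, `C[Si](C)(C)O[C@@:4]1(C)[CH:7]=[CH:8][C:1]1=O`. Read the ring off the drawing: C1, C8, C7 and C4 close a four-membered ring. C1 carries the carbonyl oxygen, C7 and C8 are joined by the ring double bond, and C4 holds a methyl group and the trimethylsilyloxy group. Which atom is the stereocentre? C4, the one ring atom with four different neighbours.

Now the two reactions as drawn. The Z-alkene path runs `C[Si](C)(C)O[C@@:4]1(C)[CH:7]=[CH:8][C:1]1=O>>C[Si](C)(C)O/[C:4](C)=[CH:7]\[CH:8]=[C:1]=O`, and the E-alkene path runs `C[Si](C)(C)O[C@@:4]1(C)[CH:7]=[CH:8][C:1]1=O>>C[Si](C)(C)O/[C:4](C)=[CH:7]/[CH:8]=[C:1]=O`. Before you follow the bonds, one convention: the charges are IAO charges and the bond orders are of Wiberg's kind, in the IAO basis, at B3LYP-D3(BJ)/def2-SVP.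

What happens to the ring? Compare the two sides of each arrow. C1-C4 breaks, and the ring is open. A chain remains, running through C4, C7, C8 and C1. C7-C4 rises to a double bond, C1-C8 rises to a double bond, and C8-C7 drops to a single bond. The chain ends at C1 in a ketene.

So where do the paths part? The same bond breaks on both, between the same two atoms. They go by their names: one ends in the Z-alkene, the other in the E-alkene, and the two products differ in the arrangement about the double bond between C4 and C7.

That leaves three questions open. Where between reactant and product does the saddle point stand? How high is each barrier? And what can you find at the two saddle points to tell them apart?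

Take the position on the path. In the calculation, the transition state is central in both paths.

Now the heights. For every energy that comes, energies are given in electronic energy at ωB97M-V/def2-TZVP//B3LYP-D3(BJ)/def2-SVP in the gas phase, unless something else is named, and a barrier is counted from the reactant at its lowest located minimum. Passing through the two saddle points, from the Z-alkene path to the E-alkene path the barrier in electronic energy above the reactant at its lowest located minimum at ωB97M-V/def2-TZVP//B3LYP-D3(BJ)/def2-SVP in the gas phase goes down by 9.2 kcal/mol, from 37.0 kcal/mol to 27.8 kcal/mol. On the fork itself, the E-alkene path is favoured over the Z-alkene path, of the paths computed.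

What sets the two transition states apart? Look at the bond that breaks and at the two atoms on its ends, and lay the paths side by side. Here the two paths are about the same in the C1-C4 distance, the charge on C1 and the charge on C4, all at the transition state.

Next, go to the far end of each path and compare the two products. For these, the reaction energy in electronic energy between the reactant and the product, each at its lowest located minimum at ωB97M-V/def2-TZVP//B3LYP-D3(BJ)/def2-SVP in the gas phase on the Z-alkene path, -7.0 kcal/mol, is lower than that on the E-alkene path, -3.0 kcal/mol.

One last look at the barriers: take them at the level that gave the geometries, and set them beside the gap you have already seen. In the calculation, the barrier in electronic energy above the reactant at its lowest located minimum at B3LYP-D3(BJ)/def2-SVP in the gas phase on the Z-alkene path, 32.9 kcal/mol, is higher than that on the E-alkene path, 24.2 kcal/mol.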